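Student: In `CC(=C=O)OC(=O)O`, what happens on the way to `CC12OC1(O)OC2=O`, and how high is the climb?

Start with what the drawing shows, using the labels of `C[C:5](O[C:4](O)=[O:3])=[C:6]=O>>C[C:5]12O[C:4]1(O)[O:3][C:6]2=O`. C5 carries a methyl group and an ether oxygen, and it is doubly bonded to C6, the central carbon of a ketene unit whose other neighbour is an oxygen. The ether oxygen leads on to C4. C4 bears a hydroxyl group and is doubly bonded to O3. In the product C4-C5 forms and C6-O3 forms. C5-C6 drops to a single bond, and C4-O3 drops to a single bond. The reacting atoms C4, C5, C6 and O3 make up a ring of four atoms at the transition state. The ether oxygen stays bonded to both of its carbon neighbours throughout. The product as drawn has a three-membered ring fused to a four-membered one.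

What would one expect from these structures alone? The forecaster reasoned that the lone pairs on O3 would reach for C6 as the opening motion. It reasoned that C5 should then become the attacking partner, and that C5 would swing toward C4 only afterwards. The forecaster thought that this closure would demand the harshest bending and should therefore trail. The forecaster pictured a single saddle point, but it expected the two bond formations to be separated into two stages along the path. The forecaster judged that the small fused rings should make the product costly, so the transition state was expected to be late. The forecaster argued that this cost and the poor orbital alignment of a four-centre closure would both push the saddle point up.

Now to the calculation, beginning with two conventions. For the energies, barriers are counted from the minimum at the reactant end of the path; unless something else is named they are given in electronic energy, in the gas phase, at B3LYP-D3(BJ)/def2-SVP. For the bonds, by bond order is meant the Wiberg bond order in the IAO basis.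

Follow the path from the reactant end and watch the two new contacts across the four-membered ring. The top of the profile is the place to stop at: 54% into the stretch of the path in which the bonds change, the electronic energy at B3LYP-D3(BJ)/def2-SVP in the gas phase stands at 48.6 kcal/mol above the minimum at the reactant end of the path; C4-C5 is 1.77 Å long (bond order 0.41), C6-O3 is 1.67 Å long (0.56). On the location of that saddle point, the blind forecast that the transition state would be late does not hold: judged by how far the bond changes have come, the transition state is central.

How high is that top? The path's own level yields a barrier in electronic energy above the minimum at the reactant end of the path at B3LYP-D3(BJ)/def2-SVP in the gas phase that comes to 48.6 kcal/mol. A single-point energy on the same geometries returns a barrier in electronic energy above the minimum at the reactant end of the path at ωB97M-V/def2-TZVP//B3LYP-D3(BJ)/def2-SVP in the gas phase that comes to 45.5 kcal/mol. The blind forecast of 45.0 kcal/mol for the barrier in electronic energy above the minimum at the reactant end of the path at B3LYP-D3(BJ)/def2-SVP in the gas phase came out 3.6 kcal/mol too low.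

Next, look at the same two contacts at the far end of the stretch, where the fused rings of the product are in place: 99% into the stretch of the path in which the bonds change, the electronic energy at B3LYP-D3(BJ)/def2-SVP in the gas phase stands at 37.1 kcal/mol above the minimum at the reactant end of the path; C4-C5 is 1.50 Å long (bond order 0.85), C6-O3 is 1.40 Å long (0.95).

Do the two new bonds come one after the other? Two markers speak to this: C6-O3 reaches half of its change at 52% of the stretch of the path in which the bonds change, and C4-C5 reaches half of its change at 57% of that stretch. As to the sequence, the blind forecast that C6-O3 would change before C4-C5 along the path has the numbers leaning its way: they put C6-O3 ahead, though not by enough on every measure for a firm call. Regarding the number of stages, the forecast that the path would run in two stages does not hold: the path runs in one stage.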